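`C=[C:2]1C[C:8](N)=[C:6](C)[NH:9]1`

Which bonds have to be made and broken? Look for them at C2, C8, C6 and N9 in this step: `C=[C:2]1C[C:8](N)=[C:6](C)[NH:9]1>>[H]/[N:9]=[C:6](\C)[C@@:8]1(N)C[C:2]1=C`. The bonds that change in this step: a carbon-carbon bond forms, a carbon-nitrogen bond breaks, a carbon-nitrogen single bond becomes a double bond and a carbon-carbon double bond becomes a single bond; the members of its class, steps that start from one molecule, drawn from two public data sets and recomputed here, share this pattern. Membership goes by the changing bonds and by which of them share an atom, not by what else the molecule bears; the largest member has 10 non-hydrogen atoms.

What do you start from? You have a five-membered ring with one nitrogen, N9, which carries a hydrogen and links C2 to C6. C2 bears a methylene group outside the ring, joined to it by a double bond. C8 bears an amino group, C6 bears a methyl group, and these two carbons share the ring's double bond. A ring methylene group stands between C2 and C8, so the two atoms of the new bond are linked through that one carbon.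

Now the changes, bond by bond. C8-C2 forms and N9-C2 breaks. C8-C6 drops to a single bond, and N9-C6 rises to a double bond. At the saddle point the reacting atoms C2, C8, C6 and N9 form a ring of four atoms.

What is new in the product? It has a three-membered ring, made of C2, C8 and the methylene carbon between them. C8 now bears C6 as a group outside that ring, and N9 ends the chain as a nitrogen with one hydrogen, double-bonded to C6.

B3LYP-D3(BJ)/def2-SVP, gas phase, for energies, geometries and harmonic frequencies alike; in this class one molecule passes through the saddle point, and both barriers count from the minimum at the reactant end of the path. The energy that vibrations keep at absolute zero, the zero-point energy, differs between starting point and saddle point: that difference is added to the electronic barrier. In electronic energy the barrier is 81.8 kcal/mol, with zero-point energy 78.1 kcal/mol: this step's correction comes to -3.7 kcal/mol. 194 steps of the class are counted: their median correction is -2.3 kcal/mol, and four of five run from -3.1 kcal/mol to -1.6 kcal/mol; this step's correction lies under that range. The rule to carry over: electronic barrier less 2.3 kcal/mol gives the barrier with zero-point energy, within 0.8 kcal/mol for at least four in five counted steps. Tried on this step: 81.8 kcal/mol with 2.3 kcal/mol taken off comes to 79.5 kcal/mol; the calculation gives 78.1 kcal/mol: 1.4 kcal/mol off, outside the margin.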